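`CO[C:8]1=[CH:10][C@@:1]2(C(F)(F)F)[C:3](=O)[O:11][C@@H:5]1[CH:4]=[CH:6]2>>O=[C:3]=[O:11].CO[c:8]1[cH:5][cH:4][cH:6][c:1](C(F)(F)F)[cH:10]1`

`CC(C)(C)[C:8]1=[CH:10][C@:1]2(C(F)(F)F)[C:3](=O)[O:11][C@H:5]1[CH:4]=[CH:6]2>>O=[C:3]=[O:11].CC(C)(C)[c:8]1[cH:5][cH:4][cH:6][c:1](C(F)(F)F)[cH:10]1`

Read from left to right, both reactions drawn here are of one class: each is a retro-Diels-Alder loss of carbon dioxide from the bicyclic adduct of a 2-pyrone and an alkyne.

One group separates the two reactants: C8 carries a methoxy group in the methoxy member and a tert-butyl group in the tert-butyl member, and the rest of the structure is the same. Each reactant is a bicyclic lactone with C1 and C5 as its bridgeheads, joined by three bridges of two atoms each. The ester bridge has its carbonyl carbon C3 bound to C1 and its ring oxygen O11 bound to C5. A second bridge runs from C1 through C10 and C8 to C5, with a double bond drawn between C10 and C8. The third runs from C1 through C6 and C4 to C5, with a double bond drawn between C6 and C4. C1 also bears a trifluoromethyl group, and C5 bears a hydrogen. In both members, C1-C3 and C5-O11 break, and no bond forms between atoms that were previously unbonded. The changed group stands on C8, an atom that keeps all its neighbours. C8 is bonded directly to C5, and C10 lies between C8 and C1. The ester bridge leaves as carbon dioxide, in which O11-C3 rises to a double bond. The six remaining ring carbons make up a benzene ring that carries the trifluoromethyl group on C1 and the methoxy or tert-butyl group on C8.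

The level B3LYP-D3(BJ)/def2-SVP and the gas phase apply to every barrier here; no lower barrier is named where the two lie within 1.0 kcal/mol; each structure is optimised at B3LYP-D3(BJ)/def2-SVP, and the harmonic frequencies are computed on it at the same level; a barrier means, for both members, the height above the reactant at its lowest located minimum; a zero-point-corrected energy holds the electronic energy and the zero-point energy of the harmonic vibrations.

The methoxy member comes to a barrier of 16.6 kcal/mol in electronic energy, the tert-butyl member to one of 15.3 kcal/mol; the tert-butyl member's is the lower by 1.3 kcal/mol.

For the methoxy member the barrier in the zero-point-corrected energy is 14.8 kcal/mol, for the tert-butyl member it is 13.7 kcal/mol; between the two lies a gap of 1.1 kcal/mol, the tert-butyl member being the lower.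

Between electronic energy and the zero-point-corrected energy the two barriers move by -1.8 kcal/mol (the methoxy member) and -1.6 kcal/mol (the tert-butyl member); the gap between the two, counted as the tert-butyl member's barrier less the methoxy member's, changes from -1.3 kcal/mol to -1.1 kcal/mol, by 0.2 kcal/mol.

Across 329 counted pairs of 247 reactions in this class, barriers move by 1.7 kcal/mol in the median, gaps by 0.1 kcal/mol, each taken without its sign; in eight of ten pairs the gap moves by 0.2 kcal/mol at most; taken over the 129 pairs whose gap is called in electronic energy: the same order in the zero-point-corrected energy in 123, the other order in none, too close to call in 6; this pair is one of those counted.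

Should a further pair of this class come up, carry the gap over from electronic energy to the zero-point-corrected energy unchanged and allow 0.2 kcal/mol, which covers eight cases of ten; the barriers themselves move at least twice as far: 1.7 kcal/mol in the median against 0.1 kcal/mol; these numbers are on the change of the kind of energy alone, not on how true the harmonic treatment is.

For this pair the gap's move is 0.2 kcal/mol: within the 0.2 kcal/mol that covers eight cases of ten; the pair's order holds: the tert-butyl member has the lower barrier in electronic energy and in the zero-point-corrected energy.

How often such an estimate holds was counted on some computed cases of the class; for further cases it may hold less often.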